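Start with what sits where. The diene in both members is `[CH2:9]=[CH:4]/[CH:5]=[CH:7]/C`: a methyl group on the end carbon C7, and only hydrogens on the other end carbon, C9. The dimethylcarbamoyl member as drawn: `C/[CH:7]=[CH:5]/[CH:4]=[CH2:9].CN(C)C(=O)C[CH:2]=[O:1]>>CN(C)C(=O)C[C@@H:2]1[C@H:7](C)[CH:5]=[CH:4][CH2:9][O:1]1`. Its aldehyde is `CN(C)C(=O)C[CH:2]=[O:1]`, and the methoxymethyl member has the aldehyde `COCC[CH:2]=[O:1]` in its place. C2 is the aldehyde carbon and O1 its oxygen. C7-C2 forms and C9-O1 forms, so a six-membered ring closes with O1 in it. As drawn, C2-O1 drops to a single bond, C7-C5 and C4-C9 drop to single bonds, and C5-C4 rises to a double bond.

The change touches no reacting atom and no atom next to one. In both members C2 carries a methylene, and the varied group hangs on that methylene. In the dimethylcarbamoyl member the amide carbonyl carbon stands one methylene from C2. In the methoxymethyl member two methylenes separate C2 from the ether oxygen. Neither group is conjugated with the aldehyde as drawn.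

From the structures alone, one would expect both groups to act through the bonds and through space. The forecaster expected the nearby amide carbonyl to pull electron density from the aldehyde more strongly than the remote ether oxygen. It reasoned that C2 of the dimethylcarbamoyl aldehyde would then be the better acceptor toward C7. The forecaster pictured the flat amide carbonyl in a favorable electrostatic contact with the diene. It thought the flexible ether chain would gain little from such a contact. The forecaster judged that the size of the amide would offset part of this advantage. The forecaster concluded that the dimethylcarbamoyl aldehyde would have the lower barrier, and it guessed a figure for the gap.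

The level is ωB97M-V/def2-TZVP//B3LYP-D3(BJ)/def2-SVP in the gas phase, the energies are given in electronic energy and a barrier is counted from the separated molecules, unless something else is named. The blind forecast that the dimethylcarbamoyl member would have the lower barrier holds: the barrier in electronic energy above the separated molecules at ωB97M-V/def2-TZVP//B3LYP-D3(BJ)/def2-SVP in the gas phase for the dimethylcarbamoyl member, 23.5 kcal/mol, is lower than that for the methoxymethyl member, 28.2 kcal/mol.

Now the gap itself. The barrier in electronic energy above the separated molecules at ωB97M-V/def2-TZVP//B3LYP-D3(BJ)/def2-SVP in the gas phase of the methoxymethyl member lies 4.7 kcal/mol above that of the dimethylcarbamoyl member. The blind forecast of 1.5 kcal/mol for the gap by which the dimethylcarbamoyl member would lie below the other, both barriers taken in electronic energy above the separated molecules at ωB97M-V/def2-TZVP//B3LYP-D3(BJ)/def2-SVP in the gas phase, came out 3.2 kcal/mol too small.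

On to the two transition states. How far has C7-C2 come in each, how far has C9-O1 come, and how evenly do the two go? The bond orders are of Wiberg's kind, in the IAO basis, at B3LYP-D3(BJ)/def2-SVP. The two members are about the same in the mean share of their change in bond order that the two forming bonds have made, the share of its change in bond order that C7-C2 has made, the share of its change in bond order that C9-O1 has made and the synchronicity, all at the transition state. As for the place on the path, the transition state is central in both members.

The step ends at the ring products `C[C@@H]1C=CCO[C@@H]1CC(=O)N(C)C` and `COCC[C@H]1OCC=C[C@H]1C`. The reaction energy in electronic energy between the separate, relaxed molecules of the two sides at ωB97M-V/def2-TZVP//B3LYP-D3(BJ)/def2-SVP in the gas phase for the dimethylcarbamoyl member, -26.8 kcal/mol, and that for the methoxymethyl member, -26.1 kcal/mol, are about the same.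

Last, the barriers at the level of the geometries. The barrier in electronic energy above the separated molecules at B3LYP-D3(BJ)/def2-SVP in the gas phase for the dimethylcarbamoyl member, 16.1 kcal/mol, is lower than that for the methoxymethyl member, 23.2 kcal/mol.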